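The reactant `CC[C:7](=[O:9])[CH:3]=O` carries two carbonyl groups side by side. The ketone carbon C7 bears an ethyl group, the doubly bonded oxygen O9 and the formyl carbon C3. The formyl carbon in turn bears one hydrogen and an oxygen of its own. In the product `CC[C-:7]=[O+:9][CH:3]=O` the formyl group sits on O9, and C7 keeps only the ethyl group and O9, drawn with a negative formal charge on C7 and a positive one on O9. The labelled reaction is `CC[C:7](=[O:9])[CH:3]=O>>CC[C-:7]=[O+:9][CH:3]=O`. Read from the drawings, O9-C3 forms and C7-C3 breaks. The three reacting atoms C7, O9 and C3 make up a ring of three atoms at the transition state.

From the structures alone, a forecaster reasoned that a stable dicarbonyl compound would be turned into a species with a divalent carbon. It expected the ethyl group to help the new carbon centre only slightly. The forecaster thought that the formyl group should migrate more readily than an alkyl group would. It judged that neither effect could offset the cost of making such a carbon centre, so it expected a barrier made up mainly of the energy cost of the product. The forecaster inferred that the transition state should then look like the product and lie late on the path. It pictured the formyl carbon swinging across through a bridged arrangement, so it expected the two bonds to change in a coupled way. One smooth stage through one saddle point was expected, with no plateau on the way.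

Two conventions are needed for following the path. For the energies, what follows is electronic energy at B3LYP-D3(BJ)/def2-SVP in the gas phase wherever nothing else is named, with each barrier counted from the minimum at the reactant end of the path. For the bonds, by bond order is meant the Wiberg bond order in the IAO basis.

The place to look at the reactant end is the distance between O9 and the formyl carbon, set beside the bond that still ties C3 to C7: 1% into the stretch of the path in which the bonds change, the electronic energy at B3LYP-D3(BJ)/def2-SVP in the gas phase stands at 22.6 kcal/mol above the minimum at the reactant end of the path; O9-C3 is 2.11 Å long (bond order 0.13), C7-C3 is 1.57 Å long (0.90).

What comes next is the top of the profile. The calculation finds a 62.9 kcal/mol barrier in electronic energy above the minimum at the reactant end of the path at B3LYP-D3(BJ)/def2-SVP in the gas phase. On the same geometries, the second level yields a 60.6 kcal/mol barrier in electronic energy above the minimum at the reactant end of the path at ωB97M-V/def2-TZVP//B3LYP-D3(BJ)/def2-SVP in the gas phase. As to the height, the blind forecast of 65.0 kcal/mol for the barrier in electronic energy above the minimum at the reactant end of the path at B3LYP-D3(BJ)/def2-SVP in the gas phase came out 2.1 kcal/mol too high.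

Where on the path does this top stand? The transition state comes at 50% of the stretch of the path in which the bonds change. On its position, then: the blind forecast that the transition state would be late does not hold: judged by how far the bond changes have come, the transition state is central.

Beyond the saddle point the same two contacts of C3 are the thing to watch, now with the formyl group on the oxygen side: 76% into the stretch of the path in which the bonds change, the electronic energy at B3LYP-D3(BJ)/def2-SVP in the gas phase stands at 58.5 kcal/mol above the minimum at the reactant end of the path; O9-C3 is 1.45 Å long (bond order 0.81), C7-C3 is 2.11 Å long (0.14).

How do the two bond changes stand relative to each other? O9-C3 is half changed at 41% of the stretch of the path in which the bonds change, and C7-C3 is half changed at 49% of that stretch. Turning to the sequence: the blind forecast that the two bonds would change together along the path has the numbers leaning against it: they put O9-C3 ahead, though not by enough on every measure for a firm call.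

The forecast that the path would run in one stage holds: the path runs in one stage.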